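B: How high is the barrier of this step?

A: Here it is as drawn: `c12[CH2:4]/C(S(=O)(c1cc(OC)c(OC)c2)=O)=C/C1CCN(CC1)Cc1ccccc1.C1([N:8]([O:1])C(=O)c2c1cccc2)=O>>C1C(CCN(C1)Cc1ccccc1)/C=C1\S(=O)(=O)c2cc(OC)c(cc2[CH:4]1)OC.c1ccc2C([N:8](C(c2c1)=O)[OH:1])=O`

B: Which bonds have to change?

A: C4-H4 breaks and H4-O1 forms. Read left to right, the step is a hydrogen atom transfer to the phthalimide N-oxyl radical.

B: What sits around C4?

A: C4 is a ring methylene carbon carrying H4 and one further hydrogen. One neighbour is a carbon of the benzene ring with the two methoxy groups. The other neighbour is the alkene carbon that bears the sulfonyl sulfur. That double bond runs out of the ring to the carbon carrying the benzyl-substituted piperidine ring.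

B: And on the other partner?

A: In the phthalimide oxyl, O1 is the radical oxygen, bonded to N8, and N8 stands between two carbonyl groups. In the products O1 carries the former H4, and C4 is the radical carbon, beside the benzene ring and the double bond.

B: Then two questions are open. How stretched is C4-H4 at the transition state, and how close has H4 come to O1? And does N8-O1 change in length, though it is drawn single on both sides?

A: The transition state has 1.27 Å for H4-O1 and 1.29 Å for C4-H4 in the transition structure.

B: Against what values on either side?

A: The reactant has a C4-H4 separation of 1.09 Å at the start of the path, and the product has H4-O1 measuring 0.99 Å at the product end of the path.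

B: And N8-O1?

A: The calculation shows N8-O1 of length 1.25 Å at the start of the path, an N8-O1 distance of 1.32 Å in the transition structure and an N8-O1 distance of 1.37 Å at the path's end.

B: Now the energy. How high is the transition state?

A: For the energies, counting starts at the complex of both partners, in gas-phase electronic energy. A neural network potential named OrbMol v2 yielded both energies and geometries. The potential mimics ωB97M-V with def2-TZVPD. Each electronic energy includes a correction from a small network taught on related steps at the potential's target DFT level. The transfer of H4 from C4 to O1 has an activation barrier of 21.3 kcal/mol. The start is one located arrangement of the partners, in one conformer, which need not be the lowest.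

B: And the products?

A: For the products, the calculation shows an energy change of -5.8 kcal/mol between the path's two minima, the products lying together as one complex. Zero-point energy is left out of the electronic energies, while a hydrogen moves in this step. A hydrogen bond that is not drawn joins the former H4 to a nitrogen at the end.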